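In `O=[C:1]=[CH2:9].C[Si](C)(C)[C:4](C)=[C:7]=O>>C[Si](C)(C)[C@:4]1(C)[C:1](=O)[CH2:9][C:7]1=O`, the bonds to be made are C9-C7 and C1-C4, and the double bonds to be reduced to single bonds are C9-C1 and C4-C7. The step drawn here, read from left to right, is a [2+2] cycloaddition of two ketenes to a cyclobutane-1,3-dione. One reactant, `[CH2:9]=[C:1]=O`, is the unsubstituted ketene: its central carbon C1 carries a double bond to oxygen and a double bond to C9, and C9 is a methylene end bearing two hydrogens. The other reactant, `C[C:4](=[C:7]=O)[Si](C)(C)C`, is a disubstituted ketene: its central carbon C7 carries a double bond to oxygen and a double bond to C4, and C4 bears a methyl group and a trimethylsilyl group, which places silicon directly on a reacting carbon. The two reacting double bonds are C9-C1 and C4-C7, one from each ketene. The methylene end C9 of one ketene bonds to the central carbon C7 of the other, and this new bond is C9-C7. The central carbon C1 bonds to the substituted end C4, and this new bond is C1-C4. C9-C1 drops to a single bond, and C4-C7 drops to a single bond. The product `C[C:4]1([Si](C)(C)C)[C:1](=O)[CH2:9][C:7]1=O` holds a new four-membered ring of the carbon atoms C1, C9, C7 and C4. C1 and C7 stand opposite each other in this ring as its two carbonyl carbons, each still bearing its oxygen; C9 is now a ring methylene between them, and C4 is a quaternary ring carbon bearing the methyl and trimethylsilyl groups. Electronic energies in the gas phase, barriers from the separated molecules; both levels on geometries from B3LYP-D3(BJ)/def2-SVP. This step's barrier is 24.7 kcal/mol at B3LYP-D3(BJ)/def2-SVP and 28.6 kcal/mol at B3LYP-D3(BJ)/def2-TZVP: it moves by +3.9 kcal/mol. Of its class 99 steps are computed alike: for them that move has a median of +3.0 kcal/mol, and eight of ten lie between +1.7 kcal/mol and +4.0 kcal/mol: this step lies inside that span. For a next step of this class computed alike: add the class's median to the barrier at B3LYP-D3(BJ)/def2-SVP and allow for 1.3 kcal/mol: in eight of ten or more of these steps the sum lay that near the barrier at B3LYP-D3(BJ)/def2-TZVP. For this step too the sum came within the allowance: 27.7 kcal/mol, 0.9 kcal/mol from its barrier at B3LYP-D3(BJ)/def2-TZVP; with nothing added the two barriers lie 3.9 kcal/mol apart; this step is itself among the 99 steps counted.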